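`CCC[CH2:9][OH:5].Fc1cc(F)cc([N:6]=[CH2:7])c1`

Start with the atoms that will react. C9 carries a propyl chain, the hydroxyl oxygen O5 and the hydrogen H9, and O5 carries H5. On the other molecule, C7 is a methylene end doubly bonded to N6, and N6 is bonded to a phenyl ring with two fluorines on it.

The step as drawn is `CCC[CH2:9][OH:5].Fc1cc(F)cc([N:6]=[CH2:7])c1>>CCC[CH:9]=[O:5].Fc1cc(F)cc([NH:6][CH3:7])c1`. The step drawn here, read from left to right, is an uncatalysed transfer of two hydrogens from an alcohol to an imine.

Two bonds must break, H9-C9 and O5-H5, and two must form, H9-C7 and H5-N6. C7-N6 drops to a single bond, and C9-O5 rises to a double bond. On the right, C9 still holds the propyl chain, N6 holds the former H5 and the ring, and C7 has become a methyl group that includes the former H9.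

How high is the pass between the two sides? For every energy below, the level is ωB97M-V/def2-TZVP//B3LYP-D3(BJ)/def2-SVP in the gas phase, the energies are given in electronic energy and a barrier is counted from the separated molecules, unless something else is named. The calculation gives a barrier of 25.2 kcal/mol above the separated molecules, in electronic energy at ωB97M-V/def2-TZVP//B3LYP-D3(BJ)/def2-SVP in the gas phase.

Is that the only height this saddle point can be given? The two partners also form a complex, a minimum at the reactant end of the path, and that minimum offers a second zero. The same saddle point then carries a barrier of 32.2 kcal/mol above the complex of the two partners, in electronic energy at ωB97M-V/def2-TZVP//B3LYP-D3(BJ)/def2-SVP in the gas phase. How far apart do the two zeros lie at the level of the geometries? Counted from the complex of the two partners the barrier in electronic energy at B3LYP-D3(BJ)/def2-SVP in the gas phase is 11.5 kcal/mol higher than counted from the separated molecules. One caution: in a basis of this size each partner borrows the other's basis functions once the two are close, which lowers the complex and the transition state by a few kcal/mol against the separated molecules (basis-set superposition).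

What becomes of the barrier when the geometries stay and the method of the energy changes? With the saddle point and the minima on both sides kept as optimised at B3LYP-D3(BJ)/def2-SVP, the barrier in electronic energy above the separated molecules in the gas phase comes to 14.2 kcal/mol at B3LYP-D3(BJ)/def2-SVP, 20.0 kcal/mol at B3LYP-D3(BJ)/def2-TZVP, 18.1 kcal/mol at ωB97X-D/def2-SVP, 23.0 kcal/mol at ωB97X-D/def2-TZVP and 25.2 kcal/mol at ωB97M-V/def2-TZVP.

Each of these can be set against the level of the geometries. Keeping the functional and changing the basis, set against B3LYP-D3(BJ)/def2-SVP, B3LYP-D3(BJ)/def2-TZVP//B3LYP-D3(BJ)/def2-SVP raises the barrier, counted from the separated molecules, by 5.8 kcal/mol; both barriers are in electronic energy in the gas phase. Keeping the basis and changing the functional, set against B3LYP-D3(BJ)/def2-SVP, ωB97X-D/def2-SVP//B3LYP-D3(BJ)/def2-SVP raises the barrier, counted from the separated molecules, by 3.9 kcal/mol; both barriers are in electronic energy in the gas phase. Changing both, set against B3LYP-D3(BJ)/def2-SVP, ωB97X-D/def2-TZVP//B3LYP-D3(BJ)/def2-SVP raises the barrier, counted from the separated molecules, by 8.8 kcal/mol; both barriers are in electronic energy in the gas phase.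

Where does the step lead once the pass is crossed? The step has a reaction energy of -14.9 kcal/mol between the minima at the two ends of the path, in electronic energy at ωB97M-V/def2-TZVP//B3LYP-D3(BJ)/def2-SVP in the gas phase. The calculation also yields a reaction energy of -15.5 kcal/mol between the minima at the two ends of the path, in electronic energy at B3LYP-D3(BJ)/def2-SVP in the gas phase.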